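What sits on the reacting atoms? The two reactants are `NC=O`, with labels `N[CH:5]=[O:9]`, and `CC1(C#N)CC1`, with labels `N#C[C:1]1([CH3:8])C[CH2:2]1`. In the amide, C5 bears an amino group and is doubly bonded to O9. In the other reactant, C1 is a member of a three-membered ring and bears a cyano group and the methyl group of C8, one of whose hydrogens is H8. C2 is a ring methylene bonded to C1.

Which bonds have to change? The product is a single open-chain molecule, `N#C[C:1](C[CH2:2][CH:5](N)[OH:9])=[CH2:8]`. C5-C2 forms and O9-H8 forms. C2-C1 breaks, which opens the three-membered ring, and C8-H8 breaks. C1-C8 rises to a double bond, and C5-O9 drops to a single bond. The six reacting atoms C5, C2, C1, C8, H8 and O9 form a ring at the saddle point.

What would one expect from the structures alone? The forecaster pictured a group transfer of the ene type, with the ring bond expected to play the part of a double bond. The forecaster reasoned that the cyano group would take up negative character developing on C1. It reasoned that the amino group should make C5 a poorer electrophile, so that the carbonyl carbon would engage late and the new carbon-carbon bond should still be long. The forecaster thought that handing H8 to the basic oxygen would be easy once that negative character builds up, so the bond from C8 to H8 should already be stretched. Counted by bond order, the hydrogen transfer was expected to be further along than the carbon-carbon bond formation. For the barrier, the forecaster argued that an uncatalysed thermal step breaking a carbon-carbon bond of a neutral ring should be costly, and that the hydrogen would have an awkward reach to the oxygen.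

How long are the four bonds at the saddle point? The calculation gives C5-C2 at 2.35 Å and O9-H8 at 1.15 Å and C2-C1 at 2.09 Å and C8-H8 at 1.47 Å at the transition state. On the new carbon-carbon bond: the forecast of 2.25 Å for C5-C2 is 0.10 Å shorter than the calculated value and counts as a hit. On the bond from carbon to hydrogen: the forecast of 1.35 Å for C8-H8 is 0.12 Å shorter than the calculated value and counts as a hit.

How far has each bond come? A word on terms: by bond order is meant the Wiberg bond order in the IAO basis, by charge the IAO charge, at B3LYP-D3(BJ)/def2-SVP on the data set's geometries. For the two forming bonds, C5-C2 has made 34% of its change in bond order at the transition state, and O9-H8 has made 60% of its change in bond order. For the two breaking bonds, C2-C1 has made 61% of its change in bond order, and C8-H8 has made 65% of its change in bond order. On the hydrogen transfer set against the carbon-carbon bond: the blind forecast that C8-H8 would be further along than C5-C2 at the transition state holds: at the transition state, C5-C2 is less advanced than C8-H8. The ring opening can be set against the same bond: at the transition state, C5-C2 is less advanced than C2-C1.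

What of the two bonds that change only in order? The calculation gives a C1-C8 bond order of 1.36 at the transition state and a C5-O9 bond order of 1.31.

Where does the charge sit in the six-membered array? The calculation finds H8 with a charge of 0.29 e, between C8 with a charge of -0.45 e and O9 with a charge of -0.45 e. The cyano-bearing carbon appears as C1 with a charge of 0.05 e.

Which side does the saddle point look like? Over all four bonds, the four forming and breaking bonds have made 55% of their change in bond order on average, and this is a central transition state. The calculation also gives a synchronicity of 0.87 at the transition state.

How high is the barrier? On the energies, what follows is electronic energy at B3LYP-D3/TZVP in the gas phase wherever nothing else is named, with each barrier counted from the separate reactants, each as the data set optimised it on its own. The RGD1 data set reports no path followed from this saddle point at a DFT level; it assigned the saddle point to this reaction with a trained classifier; the energies, at B3LYP-D3/TZVP, are the set's own, and the bond orders and charges are ours, at B3LYP-D3(BJ)/def2-SVP on the set's geometries. The calculation gives a barrier of 65.1 kcal/mol in electronic energy at B3LYP-D3/TZVP in the gas phase (above the separate reactants, each as the data set optimised it on its own). On this height: the blind forecast of 55.0 kcal/mol for the barrier in electronic energy at B3LYP-D3/TZVP in the gas phase (above the separate reactants, each as the data set optimised it on its own) lies 10.1 kcal/mol under the calculated value.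

How do the two sides compare? The calculation gives a reaction energy in electronic energy at B3LYP-D3/TZVP in the gas phase (between the molecules of the two sides, each as the data set optimised it on its own) that comes to -2.9 kcal/mol. For the way back it gives a reverse barrier in electronic energy at B3LYP-D3/TZVP in the gas phase (above the product as the data set optimised it on its own) that comes to 68.0 kcal/mol. A second calculation, at the more reliable ωB97M-V/def2-TZVP//B3LYP-D3(BJ)/def2-SVP and with each molecule at its lowest located minimum, gives this step a forward barrier of 72.4 kcal/mol.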